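Seeing the two structures, the forecaster thought of a back-side displacement in which a halide swaps places with a copy of itself. The starting materials are `[Br-]` and `C=CCBr`, and the products are the same two species with the bromines exchanged. The labelled reaction is `[Br-:3].C=C[CH2:9][Br:7]>>C=C[CH2:9][Br:3].[Br-:7]`. From the drawing alone: C9 is the methylene carbon next to the vinyl group, Br3-C9 forms, and C9-Br7 breaks. Nothing else in the skeleton changes.

Notes on how the forecast went from there. The forecaster reasoned that identical incoming and leaving atoms should make the saddle point symmetric, with both partial bonds equally long. The forecaster concluded that such a transition state would be central between the two ends. For the lengths, it reasoned that each partial bond should be an ordinary single bond of this type stretched by a certain fraction, and it expected one and the same value for both. For the barrier, the forecaster argued that the vinyl group next to C9 should share in the developing partial bonding and pull the barrier down. The forecaster also thought that the continuum medium would stabilise the localised charge of free bromide better than the spread-out charge at the saddle point, which it expected to push the barrier up. Weighing the two, the forecaster guessed a single figure counted from the complex.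

Now the calculation, item by item. Names, to keep things straight: partner A is `[Br-]`, which bears Br3, and partner B is `C=CCBr`, which bears Br7 and C9. On the shape of the route, the path has a single stage.

Geometry comes next. The starting bond in partner B is a C9-Br7 distance of 2.01 Å at the reactant end of the path, and the bond that replaces it is a Br3-C9 distance of 2.01 Å at the product end of the path. At the saddle point the optimised structure has a Br3-C9 distance of 2.69 Å at the transition state. Verdict on that length: the forecast of 2.45 Å for Br3-C9 was 0.24 Å too short. The other partial bond appears as a C9-Br7 distance of 2.69 Å. The forecast of 2.45 Å for C9-Br7 was 0.24 Å too short.

How far along are the bonds? A convention is needed for this: the charges are IAO charges and the bond orders are of Wiberg's kind, in the IAO basis, at B3LYP-D3(BJ)/ma-def2-SVP (with p functions on hydrogen). The bond orders show Br3-C9 with a bond order of 0.33 at the transition state and C9-Br7 with a bond order of 0.33. In terms of progress, Br3-C9 stands at 35% of its change in bond order, while C9-Br7 stands at 65% of its change in bond order. Averaged over both, the two forming and breaking bonds have made 50% of their change in bond order on average. As to where the saddle point sits on the path, the blind forecast that the transition state would be central holds: the saddle point is central.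

Charges, for my own bookkeeping, each atom at both places. The incoming bromine carries -0.98 e on Br3 at the reactant end of the path and -0.71 e on Br3 at the transition state. The departing bromine carries -0.16 e on Br7 at the reactant end of the path and -0.71 e on Br7 at the transition state. The carbon between them has -0.25 e on C9 at the reactant end of the path and -0.11 e on C9 at the transition state. Counted by fragment, partner A has given up 0.29 e of charge at the transition state. The frontier orbitals give the direction of that flow its background: the gap from the HOMO of partner A to the LUMO of partner B at B3LYP-D3(BJ)/ma-def2-SVP (with p functions on hydrogen), 5.0 eV, is smaller than the gap from the HOMO of partner B to the LUMO of partner A at B3LYP-D3(BJ)/ma-def2-SVP (with p functions on hydrogen), 8.1 eV.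

Energies are the remaining question, and they need their convention stated: energies are given in free energy (low modes after Grimme, 1 M) at ωB97M-V/def2-TZVP//B3LYP-D3(BJ)/ma-def2-SVP (with p functions on hydrogen) in a conductor-like polarizable continuum model of acetonitrile, unless something else is named, and a barrier is counted from the complex of the two partners; the geometries were optimised in that medium too. The two ends of the path are linked by a reaction energy of 0.0 kcal/mol in free energy (low modes after Grimme, 1 M) between the minima at the two ends of the path at ωB97M-V/def2-TZVP//B3LYP-D3(BJ)/ma-def2-SVP (with p functions on hydrogen) in a conductor-like polarizable continuum model of acetonitrile. Splitting the electronic climb into parts, the 0.0 kcal/mol of electronic energy to distort partner A, the 17.8 kcal/mol of electronic energy to distort partner B and the electronic interaction energy of -7.2 kcal/mol between them add up to the barrier of 10.6 kcal/mol in electronic energy above the separated molecules at B3LYP-D3(BJ)/ma-def2-SVP (with p functions on hydrogen) in a conductor-like polarizable continuum model of acetonitrile. What remains to note down is a barrier in free energy (low modes after Grimme, 1 M) above the complex of the two partners at ωB97M-V/def2-TZVP//B3LYP-D3(BJ)/ma-def2-SVP (with p functions on hydrogen) in a conductor-like polarizable continuum model of acetonitrile that comes to 18.9 kcal/mol. For the height of the climb, the blind forecast of 15.0 kcal/mol for the barrier in free energy (low modes after Grimme, 1 M) above the complex of the two partners at ωB97M-V/def2-TZVP//B3LYP-D3(BJ)/ma-def2-SVP (with p functions on hydrogen) in a conductor-like polarizable continuum model of acetonitrile was 3.9 kcal/mol too low.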